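`C[N:3]=[C:9]=NCC#N.C[C:7](=[O:1])[OH:8]`

A methyl group sits on N3 of the carbodiimide `C[N:3]=[C:9]=NCC#N`, a cyanomethyl group sits on its other nitrogen, and C9 stands between the two nitrogens. The carboxylic acid `C[C:7](=[O:1])[OH:8]` bears a methyl group on C7, with O1 as its carbonyl oxygen and O8 as its hydroxyl oxygen, which holds H8. The step as drawn is `C[N:3]=[C:9]=NCC#N.C[C:7](=[O:1])[OH:8]>>C[NH:3]/[C:9](=N/CC#N)[O:1][C:7](C)=[O:8]`. As drawn, from left to right, this step is an addition of a carboxylic acid to a carbodiimide over a ring of six, giving the O-acylisourea. Two separate molecules stand on the left and one on the right, the O-acylisourea `C[NH:3]/[C:9](=N/CC#N)[O:1][C:7](C)=[O:8]`. Two bonds are new on the product side: N3-H8 and C9-O1. One bond is gone, O8-H8. N3 bears the former H8 beside its methyl group on the product side, and the cyanomethyl group stands on the nitrogen that keeps its double bond to C9. N3-C9 drops to a single bond. Within the carboxyl group of the acid, O1-C7 drops to a single bond and C7-O8 rises to a double bond. O1, the carbonyl oxygen of the acid, is the oxygen that links C9 to C7 in the product, and O8, the hydroxyl oxygen of the acid, is the carbonyl oxygen of the new acyl group. Both reaction energies are taken between the separate, relaxed molecules of the two sides, the reactant side's energy being taken off the product side's; a single level serves throughout, B3LYP-D3(BJ)/def2-SVP in the gas phase, for geometries and harmonic frequencies too; in this class two molecules become one. This step's reaction energy: -25.3 kcal/mol in electronic energy, -22.3 kcal/mol with zero-point energy; the correction is +3.0 kcal/mol. Joining two molecules into one turns part of their free motion into vibrations; each vibration holds zero-point energy even at absolute zero, and the product side carries more of that energy. Over all 22,029 computed steps in which two molecules become one, whatever their class, none larger than 28 non-hydrogen atoms, around a median of +4.5 kcal/mol, four in five of the corrections lie from +3.4 kcal/mol to +5.6 kcal/mol; so a step of no known class is estimated by its electronic reaction energy plus 4.5 kcal/mol, with 1.1 kcal/mol as the margin. That count is mostly of cycloadditions, though, and a whole class of any kind can lie outside its margin. Set apart as this class, 49 counted steps show a median correction of +2.6 kcal/mol, with +2.4 kcal/mol to +2.9 kcal/mol for four in five; this step lies over that range. The reaction energy with zero-point energy of a further step of this class is estimated by its electronic reaction energy plus 2.6 kcal/mol, the margin being 0.3 kcal/mol (how far that range reaches from its median); what the margin covers is the correction's spread, not the error of a reaction energy. The coarser rule, worked on this step, gives -20.8 kcal/mol where the calculation has -22.3 kcal/mol: 1.5 kcal/mol apart, outside the coarser rule's margin of 1.1 kcal/mol. The class's rule on this step: -25.3 kcal/mol plus 2.6 kcal/mol gives -22.7 kcal/mol, 0.4 kcal/mol from the computed -22.3 kcal/mol, outside the class's margin of 0.3 kcal/mol; here the class's rule comes nearer.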